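I begin with what the forecaster could see, and what it could not. It could see the structures, the bonds that change, the level and the medium. It could see no number of the calculation. The reaction as drawn is `C[C@@H:7](c1c(F)c(F)c(F)c(F)c1F)[OH:3].C1CC1[CH:4]=[O:8]>>C[C:7](c1c(F)c(F)c(F)c(F)c1F)=[O:3].C1CC1[CH2:4][OH:8]`. The step drawn here, read from left to right, is an uncatalysed transfer of two hydrogens from an alcohol to a carbonyl group. Partner A is `C[C@H:7]([OH:3])c1c(F)c(F)c(F)c(F)c1F`, which bears O3, H3, H7 and C7, and partner B is `[O:8]=[CH:4]C1CC1`, which bears C4 and O8.

I read the drawing now. C7 carries a methyl group, a pentafluorophenyl ring, the hydroxyl oxygen O3 and H7. C4 is an aldehyde carbon. It carries a cyclopropyl ring and is double-bonded to O8. H7-C7 breaks and H7-C4 forms. O3-H3 breaks and H3-O8 forms. C7-O3 rises to a double bond. C4-O8 drops to a single bond.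

Next comes the forecaster's reasoning. The forecaster reasoned that H7 would leave C7 as a hydride and that H3 would leave O3 as a proton. It reasoned that the barrier would depend on how well these two transfers could keep in step. The forecaster thought the fluorinated ring would make C7 a reluctant source of hydride. It expected the aldehyde carbon C4 to be a good acceptor. The forecaster judged that the whole change should be close to balanced in energy. The forecaster concluded that a balanced change should give a central transition state. It expected both hydrogens to sit roughly midway between old and new partners. The forecaster thought the motion between the two oxygens would be the softer one. It expected H3-O8 to be a little longer than a normal hydroxyl bond and O3-H3 to be only modestly stretched. The forecaster reasoned that the reluctant C7 would add to the barrier above the complex of the two partners.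

Now the optimised structures. I start with the hydroxyl bond. The calculation has O3-H3 at 0.97 Å at the reactant end of the path and O3-H3 at 1.21 Å at the transition state. The forecast of 1.15 Å for O3-H3 was 0.06 Å too short, which counts as a hit. I cross to the other oxygen. For O8 I set H3-O8 at 0.97 Å at the product end of the path beside H3-O8 at 1.17 Å at the transition state. The forecast of 1.25 Å for H3-O8 was 0.08 Å too long, which counts as a hit.

Now H7. On the carbon that gives it up I find H7-C7 at 1.10 Å at the reactant end of the path and H7-C7 at 1.35 Å at the transition state. On the carbon that receives it I find H7-C4 at 1.35 Å and H7-C4 at 1.11 Å at the product end of the path.

That settles the lengths. I want a second measure. By bond order is meant the Wiberg bond order in the IAO basis, by charge the IAO charge, at B3LYP-D3(BJ)/def2-SVP. The saddle point has H7-C7 with a bond order of 0.46 at the transition state and H7-C4 with a bond order of 0.46. The bonds to H3 show O3-H3 with a bond order of 0.41 and H3-O8 with a bond order of 0.46. The two carbon-oxygen bonds show C7-O3 with a bond order of 1.30 and C4-O8 with a bond order of 1.28. Now I ask how far the whole set has come. On average the four forming and breaking bonds stand at 50% of their change in bond order, with a synchronicity of 0.99 at the transition state. At the transition state, H7-C4, H3-O8, H7-C7 and O3-H3 are about equally far along. The blind forecast that the transition state would be central holds: this is a central transition state. The path has a single stage. Along the path H7-C7 and O3-H3 change together, and along the path H3-O8 and H7-C4 change together.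

Charge comes next. Partner A has given up 0.18 e of charge at the transition state, and partner B has taken up 0.18 e of charge at the transition state. I check this atom by atom. At one carbon I set C7 with a charge of 0.11 e at the reactant end of the path beside C7 with a charge of 0.27 e at the transition state. At the other I set C4 with a charge of 0.27 e at the reactant end of the path beside C4 with a charge of 0.14 e at the transition state. The orbitals of the two partners are my next stop. The gap from the HOMO of partner B to the LUMO of partner A at B3LYP-D3(BJ)/def2-SVP, 5.9 eV, is smaller than the gap from the HOMO of partner A to the LUMO of partner B at B3LYP-D3(BJ)/def2-SVP, 6.4 eV.

Now I turn to energy. Unless the sentence names something else, read every energy as electronic energy at ωB97M-V/def2-TZVP on geometries from B3LYP-D3(BJ)/def2-SVP in the gas phase and every barrier as measured from the complex of the two partners. Each partner pays to take its shape at the saddle point. The electronic distortion energy of partner A at B3LYP-D3(BJ)/def2-SVP in the gas phase, 52.6 kcal/mol, is larger than that of partner B, 14.6 kcal/mol. I put the cost and the attraction into one account. The 52.6 kcal/mol of electronic energy to distort partner A, the 14.6 kcal/mol of electronic energy to distort partner B and the electronic interaction energy of -48.3 kcal/mol between them add up to the barrier of 18.9 kcal/mol in electronic energy above the separated molecules at B3LYP-D3(BJ)/def2-SVP in the gas phase. The other starting point gives a barrier of 32.5 kcal/mol in electronic energy above the complex of the two partners at B3LYP-D3(BJ)/def2-SVP in the gas phase. The depth of the complex is no sharp number here: in a double-zeta basis close partners borrow each other's basis functions, and that lowers both the complex and the transition state by a few kcal/mol against the separated molecules. I make one check on the medium. At B3LYP-D3(BJ)/def2-SVP, in electronic energy, the SMD (solvation model based on density) continuum model of acetonitrile in place of the gas phase raises the barrier, counted from the separated molecules, by 1.5 kcal/mol. I make the same check with the other solvent. At B3LYP-D3(BJ)/def2-SVP, in electronic energy, the SMD (solvation model based on density) continuum model of toluene in place of the gas phase raises the barrier, counted from the separated molecules, by 1.5 kcal/mol.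

One question remains: how high is the climb in the convention I set? The calculation arrives at a barrier of 37.8 kcal/mol in electronic energy above the complex of the two partners at ωB97M-V/def2-TZVP//B3LYP-D3(BJ)/def2-SVP in the gas phase. The blind forecast of 33.0 kcal/mol for the barrier in electronic energy above the complex of the two partners at ωB97M-V/def2-TZVP//B3LYP-D3(BJ)/def2-SVP in the gas phase was 4.8 kcal/mol too low.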